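`C[c:4]1[n:3][n:5][n:7](-c2ccc(-c3ccccc3)cc2)[n:2]1`

A methyl group on C4 and a biphenyl group on N7 are the two substituents of the ring in `C[c:4]1[n:3][n:5][n:7](-c2ccc(-c3ccccc3)cc2)[n:2]1>>C[C:4]#[N+:2][N-:7]c1ccc(-c2ccccc2)cc1.[N:3]#[N:5]`. As drawn, from left to right, this step is a loss of dinitrogen from a 2,5-disubstituted tetrazole to a nitrile imine. The ring of the reactant has five members, one carbon and four nitrogens, and runs from C4 through N3, N5, N7 and N2 back to C4. The methyl group is attached to the ring through its carbon, and the biphenyl group through a phenyl ring that carries a second phenyl ring at its para position. N2, N3 and N5 bear no substituent. N2 is bonded to both substituted ring atoms, C4 and N7, while N3 and N5 are bonded to each other. C4 and N7 are therefore linked by two paths, one through N2 alone and one through N3 and N5. The reactant carries no formal charge. Two bonds break: C4-N3 breaks, and N7-N5 breaks. These are the two bonds that tie N3 and N5 to the rest of the ring, so the ring opens and N3 and N5 leave as dinitrogen, with N5-N3 as its triple bond. The other product is an open chain of C4, N2 and N7. C4-N2 is drawn there as a triple bond, and N2 carries a formal positive charge, while N7 carries a formal negative charge. No new connection appears between atoms that were apart in the ring: C4 and N2 are ring neighbours, and so are N3 and N5. No atom of the methyl group or of the phenyl rings has a bond among those that change. Electronic energies in the gas phase, barriers from the reactant at its lowest located minimum; both levels on geometries from B3LYP-D3(BJ)/def2-SVP. This step's barrier is 38.9 kcal/mol at B3LYP/def2-SVP and 39.0 kcal/mol at B3LYP-D3(BJ)/def2-SVP: it moves by +0.1 kcal/mol. Among the 125 steps of its class computed alike the median move is 0.0 kcal/mol; between -0.5 kcal/mol and +0.2 kcal/mol lie eight of ten: this step lies inside that span. The class's median move, 0.0 kcal/mol, is small: what counts on a next step of this class computed alike is the allowance: the barrier at B3LYP/def2-SVP with the median added came within 0.5 kcal/mol of the barrier at B3LYP-D3(BJ)/def2-SVP in eight of ten or more of these steps. For this step too the sum came within the allowance: 38.9 kcal/mol, 0.1 kcal/mol from its barrier at B3LYP-D3(BJ)/def2-SVP.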